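Let us start with what is drawn on the board. The diene is `O=[N+]([O-])/[CH:8]=[CH:4]/[CH:7]=[CH2:3]`: a nitro group sits on C8, and the other end, C3, is a plain methylene. The partner is `C=CC(=O)[CH:6]=[CH2:2]`: C6 is attached to the carbonyl carbon, C2 is a methylene end, and a second vinyl group hangs on the other side of the carbonyl and stays as it is. In the product `C=CC(=O)[C@H:6]1[C@@H:8]([N+](=O)[O-])[CH:4]=[CH:7][CH2:3][CH2:2]1` two new bonds appear, C3-C2 forms and C8-C6 forms, so a six-membered ring closes with the nitro group and the acyl group on neighbouring carbons. C7-C4 rises to a double bond, while C3-C7, C4-C8 and C2-C6 each drop to a single bond. At the saddle point the reacting atoms form a ring of six, endo, with the diene s-cis.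

How high is the barrier, and what do we mean when we say that word? We need a convention before any value goes on the board: the level is ωB97M-V/def2-TZVP//B3LYP-D3(BJ)/def2-SVP in the gas phase and the energies are given in electronic energy, unless something else is named; a barrier is counted from the separated molecules. For the bare climb we write down a 13.1 kcal/mol barrier in electronic energy above the separated molecules at ωB97M-V/def2-TZVP//B3LYP-D3(BJ)/def2-SVP in the gas phase.

Now we walk through the kinds of energy. Zero-point energy is the vibrational energy that a molecule keeps even in its lowest quantum state. With it included we have a 15.1 kcal/mol barrier in electronic energy with zero-point energy above the separated molecules at ωB97M-V/def2-TZVP//B3LYP-D3(BJ)/def2-SVP in the gas phase. The next entry is a 14.2 kcal/mol barrier in enthalpy above the separated molecules at ωB97M-V/def2-TZVP//B3LYP-D3(BJ)/def2-SVP in the gas phase. What does the free energy do to this picture? Here the calculation gives a 28.4 kcal/mol barrier in free energy (harmonic, 1 atm) above the separated molecules at ωB97M-V/def2-TZVP//B3LYP-D3(BJ)/def2-SVP in the gas phase. As a shift, going from electronic energy to free energy (harmonic, 1 atm) at B3LYP-D3(BJ)/def2-SVP in the gas phase raises the barrier, counted from the separated molecules, by 15.3 kcal/mol. Treating the low modes differently, we get a 29.1 kcal/mol barrier in free energy (low modes after Grimme, 1 atm) above the separated molecules at ωB97M-V/def2-TZVP//B3LYP-D3(BJ)/def2-SVP in the gas phase. Changing the standard state as well, we arrive at a 27.2 kcal/mol barrier in free energy (low modes after Grimme, 1 M) above the separated molecules at ωB97M-V/def2-TZVP//B3LYP-D3(BJ)/def2-SVP in the gas phase.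

Next we keep the geometries and change the level. Side by side, with the saddle point and the minima on both sides kept as optimised at B3LYP-D3(BJ)/def2-SVP, the barrier in electronic energy above the separated molecules in the gas phase comes to 5.4 kcal/mol at B3LYP-D3(BJ)/def2-SVP, 11.8 kcal/mol at M06-2X/def2-TZVP, 3.8 kcal/mol at PBE0-D3(BJ)/def2-SVP and 13.1 kcal/mol at ωB97M-V/def2-TZVP. Against the geometry's own level, in electronic energy in the gas phase, the change from B3LYP-D3(BJ)/def2-SVP to M06-2X/def2-TZVP//B3LYP-D3(BJ)/def2-SVP raises the barrier, counted from the separated molecules, by 6.3 kcal/mol. Likewise, in electronic energy in the gas phase, the change from B3LYP-D3(BJ)/def2-SVP to PBE0-D3(BJ)/def2-SVP//B3LYP-D3(BJ)/def2-SVP lowers the barrier, counted from the separated molecules, by 1.7 kcal/mol.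

What remains is the medium. For acetonitrile, going from the gas phase to the SMD (solvation model based on density) continuum model of acetonitrile at B3LYP-D3(BJ)/def2-SVP, in electronic energy, moves the barrier, counted from the separated molecules, by 0.1 kcal/mol, which counts as about the same. For toluene, going from the gas phase to the SMD (solvation model based on density) continuum model of toluene at B3LYP-D3(BJ)/def2-SVP, in electronic energy, moves the barrier, counted from the separated molecules, by 0.7 kcal/mol, which counts as about the same.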